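`C[C:4]#[N+:6][CH2-:9].COC(=O)[CH:7]=[CH2:3]`

A methyl group sits on C4 of the ylide `C[C:4]#[N+:6][CH2-:9]`; its other end, C9, is a methylene carbon with the formal negative charge, and N6 between them carries the formal positive charge. The alkene `COC(=O)[CH:7]=[CH2:3]` has a methyl ester group on C7 and a methylene end at C3. The product drawn is `COC(=O)[C@@H:7]1[C:4](C)=[N:6][CH2:9][CH2:3]1`. The step drawn here, read from left to right, is a 1,3-dipolar cycloaddition of a nitrile ylide to an alkene. In the ylide, C4 is triple-bonded to N6, and N6 is singly bonded to C9, giving a chain of three atoms. In the alkene, C7 and C3 share the double bond, and C7 also holds one hydrogen. The product side has two new bonds: C4-C7 forms and C9-C3 forms. C7-C3 drops to a single bond. The triple bond at C4 appears as a double bond to N6 in the product, and the formal charges on N6 and C9 are gone. The product is a neutral ring of five atoms, four carbons and one nitrogen, which reads round as C7, C4, N6, C9, C3. In that ring, C7 is drawn as a stereocentre with one defined configuration, and C9 and C3 are neighbouring methylene carbons. The geometries come from B3LYP-D3(BJ)/def2-SVP and stay the same at both levels; a reaction energy is the difference between the separate, relaxed molecules of the two sides; the energies are electronic, in the gas phase. For this step the calculation gives a reaction energy of -74.4 kcal/mol at M06-2X/def2-TZVP and of -78.0 kcal/mol at ωB97M-V/def2-TZVP: the reaction energy shifts by -3.6 kcal/mol. Within the class, over 262 counted steps, the median shift is -3.8 kcal/mol and eight of ten fall between -4.3 kcal/mol and -3.4 kcal/mol; among those counted, this step lies inside that span. With a further step of this class in hand, the reaction energy at ωB97M-V/def2-TZVP is estimated as the one at M06-2X/def2-TZVP less 3.8 kcal/mol, give or take 0.5 kcal/mol, that span's farthest reach from its median; what the margin covers is the shift's spread among the counted steps, not the error of either level. On this step: -74.4 kcal/mol less 3.8 kcal/mol gives -78.2 kcal/mol; the calculation at ωB97M-V/def2-TZVP has -78.0 kcal/mol, 0.2 kcal/mol away, inside the margin.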